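`Clc1ccccc1/[CH:4]=[S+:7]/[O-:9].FC(F)(F)[C:2]#[CH:1]`

C4-C1, O9-C2, C4-S7, C1-C2 and O9-S7 are the bonds to sort out in `Clc1ccccc1/[CH:4]=[S+:7]/[O-:9].FC(F)(F)[C:2]#[CH:1]>>FC(F)(F)[C:2]1=[CH:1][C@H:4](c2ccccc2Cl)[S:7][O:9]1`. C4-C1 forms and O9-C2 forms: two new bonds, each joining one molecule to the other. Nothing drawn breaks outright. C4-S7 drops to a single bond. C1-C2 drops from a triple to a double bond. O9-S7 is drawn single on both sides of the arrow.

Now the two molecules. `[O-:9]/[S+:7]=[CH:4]/c1ccccc1Cl` is the oxide of a thioaldehyde, with the oxygen on sulfur: a chain of three atoms, C4, S7 and O9, with a formal plus charge on S7 and a formal minus charge on O9. C4 is the carbon end. It carries one hydrogen and an ortho-chlorophenyl group, and the aryl ring is drawn trans to O9. The chlorine sits on the ring carbon next to the one bonded to C4. `[CH:1]#[C:2]C(F)(F)F` is a terminal alkyne. C1 is its end carbon and carries one hydrogen. C2 is the inner alkyne carbon and carries the trifluoromethyl group. So the hydrogen-bearing end of the alkyne goes to the carbon end of the other molecule, and the trifluoromethyl-bearing end goes to its oxygen end.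

The product is `FC(F)(F)[C:2]1=[CH:1][C@H:4](c2ccccc2Cl)[S:7][O:9]1`, neutral, with no formal charges left. It has a five-membered ring, running O9, S7, C4, C1, C2 and back to O9. Sulfur and oxygen are neighbours in that ring. The trifluoromethyl group stays on C2, which now also holds O9 and is one end of the ring's carbon-carbon double bond. C1, the other end, keeps its hydrogen. C4 is now a saturated ring carbon between S7 and C1. It keeps its hydrogen and the ortho-chlorophenyl group, and it is a stereocentre, drawn with one configuration. S7 carries no substituent outside the ring.

A card of this reaction's class is counted over 44 reactions that we have computed ourselves, each with a path that joins its two ends; each is, as drawn, a 1,3-dipolar cycloaddition of a sulfine (a thiocarbonyl oxide) to an alkyne; all of them are computed here along the path that bonds the substituted carbon of the alkyne to the oxygen end of the dipole, and vary in the group trans to the oxygen on the thiocarbonyl S-oxide's hydrogen-bearing carbon and in the group on the triple bond; the card was counted without this reaction, of which the same holds. Energies are electronic energies at ωB97M-V/def2-TZVP//B3LYP-D3(BJ)/def2-SVP in the gas phase; a barrier counts from the separated molecules. Eight of ten barriers of the card lie between 15.9 kcal/mol and 20.4 kcal/mol; the median, 17.9 kcal/mol, is the estimate for this reaction. The card's test on itself: each member is left out in turn and given the median of the others; the mean absolute error is 1.3 kcal/mol, and 75% of the estimates lie within two kcal/mol. This reaction's barrier from the calculation itself is 16.4 kcal/mol. That lies inside the span of the card's middle eight tenths. The estimate is 1.5 kcal/mol too high; this miss is about as large as the card's mean error, 1.3 kcal/mol. At the saddle point, for C4-C1 the card's middle eight tenths run from 2.06 Å to 2.24 Å; the median of all, 2.10 Å, is the estimate; the calculated length, 2.24 Å, lies 0.14 Å from it; for O9-C2 the card's middle eight tenths run from 2.13 Å to 2.42 Å; the median of all, 2.36 Å, is the estimate; the calculated length, 2.10 Å, lies 0.26 Å from it. The estimate has the two forming bonds the wrong way round: it makes O9-C2 the longer, the calculation C4-C1. By how far its bonds have changed, this is an early transition state.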